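I start where the forecaster started, with nothing but the drawn structures. The reactant is `Clc1ccccc1/[CH:1]=[CH:2]/[O:4][CH2:8][CH:7]=[CH2:5]`. The product is `Clc1ccccc1[C@H:1]([CH2:5][CH:7]=[CH2:8])[CH:2]=[O:4]`. The forecaster thought at once of a shift in which everything happens inside one ring. The forecaster pictured the boat arrangement of that ring as the costlier one, and it reasoned that C2 and C7 would repel each other there. So the barrier should stand above that of an unhindered route.

Next the aryl group on C1. The forecaster reasoned that its conjugation with the double bond of the reactant would steady the reactant. That conjugation should be lost as C1 turns tetrahedral, and the forecaster argued that this would add to the barrier. It reasoned that the ring would take up some of the character developing at C1 and so give part of the cost back. The chlorine next door was expected to add only a small penalty.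

Then the geometry. The forecaster expected bond breaking to run slightly in front of bond making. The carbon-oxygen bond should be clearly stretched, while the new carbon-carbon bond would still be long. The forecaster judged the product the more stable side, since a carbonyl group would replace a carbon-carbon double bond. The saddle point was guessed to be central.

Now I go through the step myself, atom by atom. C1-C5 forms. O4-C8 breaks. C2-O4 rises to a double bond, and so does C8-C7. C1-C2 drops to a single bond, and C7-C5 does the same. The reacting atoms C1, C2, O4, C8, C7 and C5 close a ring of six atoms at the transition state, in the boat shape.

How far apart are the ends of the new bond? The optimised saddle point has C1-C5 at 2.46 Å at the transition state, against C1-C5 at 1.53 Å at the product end of the path. On that distance, the blind forecast of 2.30 Å for C1-C5 at the transition state came out 0.16 Å too short.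

I turn to the bond that goes. It starts as O4-C8 at 1.43 Å at the reactant end of the path, and the calculation finds O4-C8 at 2.03 Å at the transition state. The forecast of 1.92 Å for O4-C8 came out 0.11 Å too short, which counts as a hit.

Lengths are one thing; I want to know how much bonding is there. A word on definitions: bond orders are Wiberg bond orders in the IAO basis and charges are IAO charges, at B3LYP-D3(BJ)/def2-SVP. At the saddle point I read C1-C5 with a bond order of 0.25 at the transition state and O4-C8 with a bond order of 0.35. Translated into progress, C1-C5 has covered 25% of the way to its product bond order, and O4-C8 has covered 63% of the way to its product bond order. The four bonds of the frame come next: C2-O4 with a bond order of 1.47, C8-C7 with a bond order of 1.42 and C1-C2 with a bond order of 1.42. The remaining one is C7-C5 with a bond order of 1.55. As for the sequence, along the path O4-C8 changes before C1-C5, and along the path the bonds change in one stage. The motion at the top has a single imaginary frequency of 364i cm-1. Within it, O4-C8 makes up 64% of the stretching of the two forming and breaking bonds in the imaginary mode.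

Where does that place the saddle point between the two sides? Averaging, the two forming and breaking bonds have made 44% of their change in bond order on average at the transition state. On the position, then, the blind forecast that the transition state would be central holds: the saddle point is central.

Energies remain. The convention comes before any of them: what follows is enthalpy at ωB97M-V/def2-TZVP on geometries from B3LYP-D3(BJ)/def2-SVP in the gas phase wherever nothing else is named, with each barrier counted from the reactant at its lowest located minimum. From reactant to product I get a reaction energy of -16.4 kcal/mol in enthalpy between the separate, relaxed molecules of the two sides at ωB97M-V/def2-TZVP//B3LYP-D3(BJ)/def2-SVP in the gas phase. The medium is a quick check: going from the gas phase to the SMD (solvation model based on density) continuum model of toluene at B3LYP-D3(BJ)/def2-SVP, in electronic energy, moves the barrier, counted from the reactant at its lowest located minimum, by 0.2 kcal/mol, which counts as about the same. Likewise, going from the gas phase to the SMD (solvation model based on density) continuum model of acetonitrile at B3LYP-D3(BJ)/def2-SVP, in electronic energy, moves the barrier, counted from the reactant at its lowest located minimum, by 0.4 kcal/mol, which counts as about the same. The height of the step is what I came for. Computed, it is a barrier in enthalpy above the reactant at its lowest located minimum at ωB97M-V/def2-TZVP//B3LYP-D3(BJ)/def2-SVP in the gas phase that comes to 34.7 kcal/mol. Set against that figure, the blind forecast of 32.5 kcal/mol for the barrier in enthalpy above the reactant at its lowest located minimum at ωB97M-V/def2-TZVP//B3LYP-D3(BJ)/def2-SVP in the gas phase came out 2.2 kcal/mol too low.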